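In `Fc1ccc([CH2:5][Cl:2])cc1` the reacting carbon C5 is a methylene group that carries Cl2 and a benzene ring, and the fluorine stands para to C5 on that ring. In `C1CC[S:1]C1` the reacting atom S1 is flanked by two methylene groups. That sulfide is a saturated ring of five atoms, four carbons and one sulfur. The reaction as drawn is `C1CC[S:1]C1.Fc1ccc([CH2:5][Cl:2])cc1>>Fc1ccc([CH2:5][S+:1]2CCCC2)cc1.[Cl-:2]`. Both partners are drawn neutral. On the right, S1 carries a formal positive charge and three carbon substituents, and Cl2 stands alone as chloride. Two bonds change: S1-C5 forms and C5-Cl2 breaks. As drawn, from left to right, this step is a bimolecular alkylation of a sulfide by an alkyl halide to a sulfonium salt.

The forecaster judged C5 a good electrophile and the sulfur of the ring a reasonably strong nucleophile. It thought chloride a competent leaving group. The forecaster judged how high the barrier above the complex would stand from these features. The forecaster reasoned that the two bond changes would be coupled through one transition state. It expected the leaving group to depart somewhat ahead of the new bond, with C5-Cl2 changing before S1-C5. The forecaster judged the ionic products to be the higher-energy species in electronic energy, so the transition state should resemble them and come late. The forecaster pictured a single smooth stage with no intermediate.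

Barriers are counted from the complex of the two partners; the geometries were optimised in that medium too; unless something else is named they are given in electronic energy, in a conductor-like polarizable continuum model of acetonitrile, at B3LYP-D3(BJ)/ma-def2-SVP (with p functions on hydrogen). The bond orders are of Wiberg's kind, in the IAO basis. The atoms to watch along the path are S1, C5 and Cl2: at 4% of the stretch of the path in which the bonds change the electronic energy at B3LYP-D3(BJ)/ma-def2-SVP (with p functions on hydrogen) in a conductor-like polarizable continuum model of acetonitrile is 3.3 kcal/mol above the complex of the two partners, with S1-C5 at 3.06 Å (bond order 0.04), C5-Cl2 at 2.00 Å (0.81).

Where does the transition state lie? The transition state comes at 44% of the stretch of the path in which the bonds change. The blind forecast that the transition state would be late does not hold: judged by how far the bond changes have come, the transition state is central.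

How high is that saddle point? The climb comes out as a barrier of 9.6 kcal/mol in electronic energy above the complex of the two partners at B3LYP-D3(BJ)/ma-def2-SVP (with p functions on hydrogen) in a conductor-like polarizable continuum model of acetonitrile. Beside it stands a barrier of 20.0 kcal/mol in electronic energy above the complex of the two partners at ωB97M-V/def2-TZVP//B3LYP-D3(BJ)/ma-def2-SVP (with p functions on hydrogen) in a conductor-like polarizable continuum model of acetonitrile. The blind forecast of 20.0 kcal/mol for the barrier in electronic energy above the complex of the two partners at B3LYP-D3(BJ)/ma-def2-SVP (with p functions on hydrogen) in a conductor-like polarizable continuum model of acetonitrile was 10.4 kcal/mol too high.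

Do the two bonds change together or one after the other? The blind forecast that C5-Cl2 would change before S1-C5 along the path holds: along the path S1-C5 lags behind C5-Cl2. For the breaking bond, C5-Cl2 is half changed at 35% of the stretch of the path in which the bonds change. For the forming bond, S1-C5 is half changed at 62% of that stretch. As for the form of the profile, the blind forecast that the path would run in one stage holds: the path has a single stage.

Attention then turns to S1 and Cl2 on C5: at 73% of the stretch of the path in which the bonds change the electronic energy at B3LYP-D3(BJ)/ma-def2-SVP (with p functions on hydrogen) in a conductor-like polarizable continuum model of acetonitrile is 6.4 kcal/mol above the complex of the two partners, with S1-C5 at 2.33 Å (bond order 0.59), C5-Cl2 at 2.81 Å (0.11). The point at 73% of that stretch is not the path's end: its energy stands 15.1 kcal/mol above the minimum at the product end of the path. The calculation gives a -8.7 kcal/mol reaction energy in electronic energy between the minima at the two ends of the path at B3LYP-D3(BJ)/ma-def2-SVP (with p functions on hydrogen) in a conductor-like polarizable continuum model of acetonitrile. At this level and between these minima, the blind forecast that the ionic products would be the higher-energy species does not hold.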